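`C1CC1C[O:8][CH2:3][CH3:6]`

Bonds to make and break, by label: C6-H3, C3-H3, C6-C3 and C3-O8, in `C1CC1C[O:8][CH2:3][CH3:6]>>C1CC1C[O+:8]=[CH-:3].[CH4:6]`. A carbon-hydrogen bond forms, a carbon-carbon bond breaks, a carbon-hydrogen bond breaks and a carbon-oxygen single bond becomes a double bond: this pattern the step shares with the other members of its class, steps that start from one molecule, all from two public data sets, all recomputed at one level. The class takes in which changing bonds share an atom and leaves out all else in a structure; in size the members go up to 10 non-hydrogen atoms.

One molecule goes in: an ether, with oxygen O8 carrying an ethyl group on one side and a cyclopropylmethyl group on the other. Inside the ethyl group, C3 is the methylene carbon bonded to O8. It bears two hydrogens, H3 and one other. C6 is the methyl carbon bonded to C3, with three hydrogens of its own. Three of the changing bonds meet at C3: C3-H3, C6-C3 and C3-O8. The fourth, C6-H3, joins the two atoms that C3 gives up.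

Two molecules come out. C3-H3 breaks, C6-C3 breaks, and C6-H3 forms, which makes the methyl carbon and H3 into methane, with four hydrogens on C6 and no other bond to it. In the second product C3 bears one hydrogen and C3-O8 rises to a double bond. As drawn, that product has a formal positive charge on O8 and a formal negative charge on C3. At the saddle point C3, C6 and H3 form a three-membered ring, and O8 lies outside it.

Measured from the minimum at the reactant end of the path, the two barriers share one level, B3LYP-D3(BJ)/def2-SVP, which also gave geometries and harmonic frequencies; the gas counts as ideal, 1 atm, 298.15 K; in this class one molecule passes through the saddle point. To the electronic barrier are added the changes in zero-point energy and thermal enthalpy and the entropy term, which is minus the temperature times the change in entropy. A correction of -6.6 kcal/mol leads from this step's barrier of 83.5 kcal/mol in electronic energy to 76.9 kcal/mol in free energy. The entropy term alone comes to -1.9 kcal/mol: a single molecule keeps its translation and nearly all its rotation on the way to the saddle point. Four in five of 199 counted steps of the class show a correction from -6.1 kcal/mol to -3.2 kcal/mol, median -4.2 kcal/mol; this step's correction lies under that range. An estimate for a further step of the class: its electronic barrier with 4.2 kcal/mol taken off, give or take 1.9 kcal/mol; at least four counted steps in five bear that out. The rule's answer for this step is 79.3 kcal/mol, the calculated barrier 76.9 kcal/mol; they part by 2.4 kcal/mol: outside the margin.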